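`CC(C)(c1ccc(F)cc1)[C:2]#[CH:1].Cl[B:5](Cl)[Cl:3]`

The alkyne in this step ends in C1, which carries one hydrogen. Its other carbon, C2, carries a quaternary carbon with two methyl groups and a phenyl ring, and that ring has fluorine at the position para to the quaternary carbon. The partner has boron, B5, at its centre with three chlorine atoms on it, and one of these is Cl3.

The step as drawn runs `CC(C)(c1ccc(F)cc1)[C:2]#[CH:1].Cl[B:5](Cl)[Cl:3]>>CC(C)(c1ccc(F)cc1)/[C:2](=[CH:1]/[B:5](Cl)Cl)[Cl:3]`. As drawn, from left to right, this step is a haloboration of an alkyne, boron and the halogen adding to one side over four centres. C1-B5 forms on the terminal carbon, C2-Cl3 forms on the carbon that bears the quaternary centre, and B5-Cl3 breaks. How high is the barrier to this change, and does that question have one answer once the kind of energy and the starting point of the count are left open?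

One convention comes first: unless the sentence names something else, read every energy as electronic energy at ωB97M-V/def2-TZVP on geometries from B3LYP-D3(BJ)/def2-SVP in the gas phase and every barrier as measured from the separated molecules. Then the calculation gives a barrier of 10.1 kcal/mol in electronic energy above the separated molecules at ωB97M-V/def2-TZVP//B3LYP-D3(BJ)/def2-SVP in the gas phase.

What happens to this figure as the kind of energy changes, one term at a time? With zero-point energy the saddle point stands at a barrier of 10.6 kcal/mol in electronic energy with zero-point energy above the separated molecules at ωB97M-V/def2-TZVP//B3LYP-D3(BJ)/def2-SVP in the gas phase. Enthalpy is the next term, and the step has a barrier of 10.3 kcal/mol in enthalpy above the separated molecules at ωB97M-V/def2-TZVP//B3LYP-D3(BJ)/def2-SVP in the gas phase.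

Does free energy move it? Harmonic free energy brings a barrier of 22.9 kcal/mol in free energy (harmonic, 1 atm) above the separated molecules at ωB97M-V/def2-TZVP//B3LYP-D3(BJ)/def2-SVP in the gas phase. The treatment of low modes after Grimme gives each vibration an entropy between that of a harmonic oscillator and that of a free rotor, closer to the rotor the softer the vibration, and leaves zero-point energy and enthalpy harmonic. With that treatment the step has a barrier of 23.9 kcal/mol in free energy (low modes after Grimme, 1 atm) above the separated molecules at ωB97M-V/def2-TZVP//B3LYP-D3(BJ)/def2-SVP in the gas phase.

One choice of kind remains, the standard state. Harmonic free energy in the other standard state comes to a barrier of 21.0 kcal/mol in free energy (harmonic, 1 M) above the separated molecules at ωB97M-V/def2-TZVP//B3LYP-D3(BJ)/def2-SVP in the gas phase. Low modes after Grimme in that standard state come to a barrier of 22.0 kcal/mol in free energy (low modes after Grimme, 1 M) above the separated molecules at ωB97M-V/def2-TZVP//B3LYP-D3(BJ)/def2-SVP in the gas phase.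

From where is the barrier counted? The separated molecules are one zero, and the complex of the two partners is another. Counted from the complex of the two partners the barrier in electronic energy at B3LYP-D3(BJ)/def2-SVP in the gas phase is 8.0 kcal/mol higher than counted from the separated molecules. Keep basis-set superposition in mind: with a double-zeta basis, partners that sit close use each other's basis functions, so the complex and the saddle point both come out a few kcal/mol too low relative to the separated molecules.

How high is the saddle point above the complex itself? The count from there comes to a barrier of 15.5 kcal/mol in electronic energy above the complex of the two partners at ωB97M-V/def2-TZVP//B3LYP-D3(BJ)/def2-SVP in the gas phase. Harmonic free energy from that zero brings a barrier of 18.1 kcal/mol in free energy (harmonic, 1 atm) above the complex of the two partners at ωB97M-V/def2-TZVP//B3LYP-D3(BJ)/def2-SVP in the gas phase. Low modes after Grimme from that zero bring a barrier of 16.8 kcal/mol in free energy (low modes after Grimme, 1 atm) above the complex of the two partners at ωB97M-V/def2-TZVP//B3LYP-D3(BJ)/def2-SVP in the gas phase.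

Where does the step lead? The step has a reaction energy of -14.1 kcal/mol in electronic energy between the minima at the two ends of the path at ωB97M-V/def2-TZVP//B3LYP-D3(BJ)/def2-SVP in the gas phase. The calculation finds a reaction energy of -15.8 kcal/mol in electronic energy between the minima at the two ends of the path at B3LYP-D3(BJ)/def2-SVP in the gas phase.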